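Draw the two dienes side by side and the one difference sits on a single carbon: `[CH2:4]=[CH:5]/[CH:8]=[CH:6]/OC` has a methoxy group on C6, and `[CH2:4]=[CH:5]/[CH:8]=[CH:6]/C` has a methyl group there. Both meet the same partner, `N#C/[CH:3]=[CH:7]/Cl`, with a cyano group on C3 and a chlorine on C7. C6 is one end of the diene. The varied group stands directly on an atom that gains a bond. C4-C3 and C6-C7 form, closing a six-membered ring. C5-C8 rises to a double bond, while C4-C5, C8-C6 and C3-C7 each drop to a single bond. The transition state is exo in both members.

From these structures alone, the forecaster reasoned that a methoxy group would push electrons into the diene much harder than a methyl group. The oxygen lone pair should raise the highest occupied orbital of the diene and narrow the frontier gap to the partner. A methyl group would do the same thing only weakly. The forecaster expected the methoxy member to have the clearly lower barrier, and it guessed a definite size for the gap between the two.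

The level is ωB97M-V/def2-TZVP//B3LYP-D3(BJ)/def2-SVP in the gas phase and the energies are given in electronic energy, unless something else is named; a barrier is counted from the separated molecules. The blind forecast that the methoxy member would have the lower barrier does not hold: the barrier in electronic energy above the separated molecules at ωB97M-V/def2-TZVP//B3LYP-D3(BJ)/def2-SVP in the gas phase for the methoxy member, 20.7 kcal/mol, is higher than that for the methyl member, 19.4 kcal/mol. On the size of the gap, the blind forecast of 3.5 kcal/mol for the gap by which the methoxy member would lie below the other, both barriers taken in electronic energy above the separated molecules at ωB97M-V/def2-TZVP//B3LYP-D3(BJ)/def2-SVP in the gas phase, came out 4.8 kcal/mol too large. Set side by side, the barrier in electronic energy above the separated molecules at ωB97M-V/def2-TZVP//B3LYP-D3(BJ)/def2-SVP in the gas phase of the methoxy member lies 1.3 kcal/mol above that of the methyl member. Beside that stands a second pair of barriers: the barrier in electronic energy above the separated molecules at B3LYP-D3(BJ)/def2-SVP in the gas phase for the methoxy member, 14.5 kcal/mol, is higher than that for the methyl member, 13.4 kcal/mol.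

Now the transition states, one bond at a time. Any change on C6 sends a chemist to the bond that forms at that carbon, C6-C7. The bond orders are of Wiberg's kind, in the IAO basis, at B3LYP-D3(BJ)/def2-SVP. The two members are about the same in the C6-C7 distance and the mean share of their change in bond order that the two forming bonds have made, all at the transition state. The other new bond, C4-C3, ties the opposite end of the diene to the carbon holding the cyano group. C4-C3 at the transition state of the methyl member, 2.36 Å, is longer than that bond at the transition state of the methoxy member, 2.22 Å.

Now compare the two new bonds inside each structure. C4-C3 at the transition state of the methyl member, 2.36 Å, is longer than C6-C7, 2.17 Å. C4-C3 at the transition state of the methoxy member, 2.22 Å, and C6-C7, 2.19 Å, are about the same, and at the transition state of the methoxy member, C4-C3 and C6-C7 are about equally far along. How evenly do the two new bonds form in each case? The synchronicity at the transition state of the methoxy member, 0.98, is larger than that at the transition state of the methyl member, 0.89. Where on the path does each structure sit? The transition state is early in both members. At the end of the step, with the ring closed, the reaction energy in electronic energy between the separate, relaxed molecules of the two sides at ωB97M-V/def2-TZVP//B3LYP-D3(BJ)/def2-SVP in the gas phase for the methyl member, -47.8 kcal/mol, is lower than that for the methoxy member, -43.0 kcal/mol.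

Does the C4-C3 distance at the transition state go along with the barrier here?

In this pair the lower barrier in electronic energy above the separated molecules at ωB97M-V/def2-TZVP//B3LYP-D3(BJ)/def2-SVP in the gas phase goes with the longer C4-C3 distance at the transition state.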